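Reading the labels off `C/[N+:1]([CH2-:8])=[CH:6]\[C:7](C)=O.CC[C:3]#[C:2]C>>CC[C:3]1=[C:2](C)[CH2:8][N:1](C)[C@@H:6]1[C:7](C)=O`, the bonds I have to make are C6-C3 and C8-C2, and no bond breaks outright. As drawn, from left to right, this step is a 1,3-dipolar cycloaddition of an azomethine ylide to an alkyne. The ylide is a chain of three atoms: C8, a methylene end with the formal negative charge; N1, formally positive and carrying a methyl group; and C6, double-bonded to N1 and carrying one hydrogen and an acetyl group, whose carbonyl carbon is C7. The alkyne has different ends: C3 carries an ethyl group, C2 a methyl group. Note the pairing as drawn: the ethyl-bearing C3 goes to the acetyl-bearing C6, and the methyl-bearing C2 goes to the methylene end C8. New in the product is a neutral five-membered ring of N1, C8, C2, C3 and C6. Its C3-C2 link is drawn double, where the alkyne has a triple bond, and its N1-C6 link single, where the ylide has a double bond. N1 is now an uncharged tertiary amine nitrogen, and C6 is a stereocentre, drawn as one configuration. On geometries from B3LYP-D3(BJ)/def2-SVP throughout: electronic energies in the gas phase, with barriers from the separated molecules. The barrier of this step: 4.3 kcal/mol at B3LYP-D3(BJ)/def2-SVP; 7.5 kcal/mol at ωB97M-V/def2-TZVP; the move, +3.2 kcal/mol. In its class 209 steps are computed alike, median move +2.8 kcal/mol; eight of ten of those steps lie between +1.9 kcal/mol and +3.7 kcal/mol: this step lies inside that span. The barrier at ωB97M-V/def2-TZVP of a next step computed alike is estimated by its barrier at B3LYP-D3(BJ)/def2-SVP with the class's median added, give or take 0.9 kcal/mol: eight of ten or more of the steps counted came within the allowance. The bare distance between this step's two barriers is 3.2 kcal/mol; the class's median added gives a sum of 7.1 kcal/mol, 0.4 kcal/mol away: within the allowance. This step belongs to the 209 steps counted.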